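`CC[C:9](=O)[N:5](C)/[CH:1]=[N:8]/C1CCC1`

Start with what stays the same in both reactions. A propanoyl group sits on N5, with C9 as its carbonyl carbon. N5 also carries a methyl group, and C1 joins N5 to N8 through a double bond from C1 to N8. Here is the cyclobutyl reaction as drawn: `CC[C:9](=O)[N:5](C)/[CH:1]=[N:8]/C1CCC1>>CC[C:9](=O)[N:8](C1CCC1)/[CH:1]=[N:5]/C`. The tert-butyl reactant is `CC[C:9](=O)[N:5](C)/[CH:1]=[N:8]/C(C)(C)C`. What happens in each case? The propanoyl group moves from one nitrogen to the other. C9-N8 forms and C9-N5 breaks in the same step, while N5-C1 rises to a double bond and C1-N8 drops to a single bond.

And what differs? Just the group on N8: a four-membered ring in one reactant, a carbon with three methyl groups in the other. You can see that this group stands directly on an atom that gains a bond. Two questions are open for you now. What happens to the barrier? What happens at the transition state?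

For the energies, energies are given in electronic energy at ωB97M-V/def2-TZVP//B3LYP-D3(BJ)/def2-SVP in the gas phase and a barrier is counted from the reactant at its lowest located minimum, unless something else is named. In the calculation, going from the tert-butyl member to the cyclobutyl member raises the barrier in electronic energy above the reactant at its lowest located minimum at ωB97M-V/def2-TZVP//B3LYP-D3(BJ)/def2-SVP in the gas phase by 1.4 kcal/mol, from 39.5 kcal/mol to 40.9 kcal/mol.

Now to the transition states. The group stands on N8. The next bond to ask about is C9-N8, and you read it beside C9-N5: C9-N5 at the transition state of the tert-butyl member, 1.68 Å, is shorter than C9-N8, 1.79 Å. Turn to the second member: C9-N5 at the transition state of the cyclobutyl member, 1.71 Å, is shorter than C9-N8, 1.79 Å.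

Next come the bond orders, where the bond orders are of Wiberg's kind, in the IAO basis, at B3LYP-D3(BJ)/def2-SVP. How far has each bond come? C9-N8 and C9-N5 are about equally far along at the transition state of the tert-butyl member. In the other reaction, at the transition state of the cyclobutyl member, C9-N8 and C9-N5 are about equally far along. And the position on the path? Here the transition state is central in both members. Set side by side, the two members are about the same in the C9-N8 distance, the C9-N5 distance, the mean share of their change in bond order that the two forming and breaking bonds have made and the synchronicity, all at the transition state.

Where does the step end? The computed products give this answer: the reaction energy in electronic energy between the reactant and the product, each at its lowest located minimum at ωB97M-V/def2-TZVP//B3LYP-D3(BJ)/def2-SVP in the gas phase for the cyclobutyl member, 2.9 kcal/mol, is lower than that for the tert-butyl member, 9.3 kcal/mol.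

One more look at the barriers, now from the geometry calculations: the barrier in electronic energy above the reactant at its lowest located minimum at B3LYP-D3(BJ)/def2-SVP in the gas phase for the tert-butyl member, 38.6 kcal/mol, is lower than that for the cyclobutyl member, 40.3 kcal/mol.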